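`[BH3-:6][NH3+:7].COC[C:5](C1OCCO1)=[O:9]`

Which bonds have to be made and broken? H7-O9 and H6-C5 have to form, H7-N7 and B6-H6 have to break, in `[BH3-:6][NH3+:7].COC[C:5](C1OCCO1)=[O:9]>>[BH2:6][NH2:7].COC[C@@H:5](C1OCCO1)[OH:9]`.

As drawn, from left to right, this step is a transfer of two hydrogens from an amine borane to a carbonyl group.

What is the hydrogen source? The amine borane `[BH3-:6][NH3+:7]` is a boron atom, B6, joined to a nitrogen atom, N7. B6 carries three hydrogens, H6 among them, and a formal negative charge. N7 carries three hydrogens, H7 among them, and a formal positive charge.

What receives the hydrogens? The ketone `COC[C:5](=[O:9])C1OCCO1` has its carbonyl carbon C5 double-bonded to O9. C5 also bears a methoxymethyl group and a five-membered ring of three carbons and two oxygens, attached through the ring carbon that lies between the two oxygens.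

Where does each hydrogen end up? H6 passes from B6 to C5, and H7 passes from N7 to O9, while C5-O9 drops to a single bond.

What stands at the end? In `[BH2:6][NH2:7]`, B6 and N7 each keep two hydrogens and carry no formal charge. In the alcohol `COC[C@H:5]([OH:9])C1OCCO1`, C5 bears the former H6 and the hydroxyl group of O9 and the former H7, and it is drawn with a defined configuration.

Every structure stays as optimised in the gas phase; a solvent model changes the energy alone; every barrier is taken from the separated molecules; the barriers told here are electronic energies, all at B3LYP-D3(BJ)/def2-SVP. For this step the calculation gives a barrier of 2.9 kcal/mol in a conductor-like polarizable continuum model of acetonitrile and of 4.8 kcal/mol in the SMD (solvation model based on density) continuum model of acetonitrile, and the shift is +1.9 kcal/mol. Taking the 292 counted steps of the class together, the shift of the barrier has +1.4 kcal/mol as its median and +1.1 kcal/mol to +1.6 kcal/mol as the span of eight in ten; this step is one of the counted; it lies above that span. With a further step of the class in view, its barrier in the conductor-like model of acetonitrile plus 1.4 kcal/mol stands for the one in the SMD model of acetonitrile; the margin on that is 0.3 kcal/mol, the farthest that the span runs from its median; no error of a continuum model is in that margin, only the spread of the shift. Taking this step as the case, 2.9 kcal/mol plus 1.4 kcal/mol is 4.3 kcal/mol, while the SMD model of acetonitrile gives 4.8 kcal/mol, and that leaves 0.5 kcal/mol, outside the margin; the barrier in the conductor-like model of acetonitrile, left as it is, lies 1.9 kcal/mol from the value computed in the SMD model of acetonitrile.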